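The forecaster saw the two drawn structures, the four bonds that change, the level and the medium; it saw no number of the calculation. The reactant is `N[C:7](=O)[CH2:3]/[C:8](N)=[N:6]/O` and the product is `N[C:7](=O)[N:6](O)[C:8](N)=[CH2:3]`. In the reactant the carbonyl carbon C7, which bears an oxygen and an amino group, is bonded to the methylene carbon C3. C3 is in turn bonded to C8, and C8 carries an amino group and a double bond to N6, the nitrogen with the hydroxyl group. In the product C7 is bonded to N6. Between the two drawings C3-C7 breaks and C7-N6 forms. C8-N6 drops to a single bond, and C3-C8 rises to a double bond. The reacting atoms C3, C7, N6 and C8 make up a ring of four atoms at the transition state.

The forecaster reasoned that C7 is an electrophilic acyl centre and that N6 could attack it as a nucleophile. It reasoned that the negative charge building on C3 would be stabilised by conjugation with the neighbouring unsaturated unit. The amino group on C8 was expected to help the carbamoyl group to leave C3. Against this the forecaster held that overlap in a ring of four atoms should be poor, and it expected the barrier to reflect that. The forecaster judged bond making and bond breaking to be alike in character, so both partial bonds should be stretched at the saddle point. It expected the forming bond to be the shorter of the two, since the forecaster thought the addition to the carbonyl carbon would be somewhat further on than the cleavage. With both bonds pictured as partly changed, the forecaster expected a transition state between the two sides in character.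

The geometry comes next. At the saddle point the calculation gives lengths of 1.59 Å for C7-N6 and 2.03 Å for C3-C7 at the transition state. For the electronic description a convention is needed: by bond order is meant the Wiberg bond order in the IAO basis, by charge the IAO charge, at B3LYP-D3(BJ)/def2-SVP on the data set's geometries. On that footing the calculation gives C7-N6 with a bond order of 0.71 at the transition state and C3-C7 with a bond order of 0.45. The two bonds of the other side of the ring appear as C3-C8 with a bond order of 1.15 and C8-N6 with a bond order of 1.40. On how far each of the two has come: C7-N6 has made 64% of its change in bond order, and C3-C7 has made 53% of its change in bond order. The charges at the migrating centre and its two partners are given as C7 with a charge of 0.47 e, C3 with a charge of -0.48 e and N6 with a charge of -0.04 e.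

For the energies a convention applies as well: the level is B3LYP-D3/TZVP in the gas phase and the energies are given in electronic energy, unless something else is named; a barrier is counted from the reactant as the data set optimised it on its own. The energies are the RGD1 data set's own, at B3LYP-D3/TZVP; the set assigned the saddle point to this reaction with a trained classifier and reports no path followed from it at a DFT level; bond orders and charges are ours, at B3LYP-D3(BJ)/def2-SVP on the data set's geometries. The calculation gives a barrier of 63.1 kcal/mol in electronic energy at B3LYP-D3/TZVP in the gas phase (above the reactant as the data set optimised it on its own). Between the two sides it gives a reaction energy of 17.2 kcal/mol in electronic energy at B3LYP-D3/TZVP in the gas phase (between the molecules of the two sides, each as the data set optimised it on its own). For the back reaction it gives a reverse barrier of 45.9 kcal/mol in electronic energy at B3LYP-D3/TZVP in the gas phase (above the product as the data set optimised it on its own).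

The verdicts are taken item by item. On the height of the barrier: the blind forecast of 38.0 kcal/mol for the barrier in electronic energy at B3LYP-D3/TZVP in the gas phase (above the reactant as the data set optimised it on its own) came out 25.1 kcal/mol too low. On the bond to nitrogen: the blind forecast of 1.95 Å for C7-N6 at the transition state came out 0.36 Å too long. On the carbon-carbon bond: the forecast of 2.15 Å for C3-C7 came out 0.12 Å too long, which counts as a hit. On the place of the saddle point between the two sides: the blind forecast that the transition state would be central holds: this is a central transition state.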